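`CC(C)(C)[C@H:4]([CH:1]=[CH2:5])[N+:6](C)(C)[O-:3]`

The bond to make is C5-O3. The bond to break is C4-N6. The step as drawn is `CC(C)(C)[C@H:4]([CH:1]=[CH2:5])[N+:6](C)(C)[O-:3]>>CC(C)(C)/[CH:4]=[CH:1]/[CH2:5][O:3][N:6](C)C`. As drawn, from left to right, this step is a [2,3]-Meisenheimer rearrangement of an allylic amine oxide. Start with the reactant. N6 carries a formal positive charge and bears two methyl groups, C4 and O3; O3 carries the formal negative charge. C4 is a stereocentre with four different partners: N6, one hydrogen, a tert-butyl group and C1. C1 has one hydrogen and is double-bonded to C5, a terminal methylene with no substituent. C5-O3 forms, tying the oxide oxygen to that methylene end, and C4-N6 breaks in the same step. C5-C1 drops to a single bond. C1-C4 rises to a double bond. The product is a neutral open chain with no formal charges, and O3 now stands between N6 and C5. C4 has lost its stereocentre and is an alkene carbon bearing one hydrogen and the tert-butyl group. Across the new double bond, the tert-butyl group and the C5 methylene are drawn trans. Every structure stays as optimised in the gas phase; a solvent model changes the energy alone; every barrier here is an electronic energy at B3LYP-D3(BJ)/def2-SVP; the zero of every barrier is the reactant at its lowest located minimum. For this step a barrier of 10.9 kcal/mol in a conductor-like polarizable continuum model of acetonitrile stands beside one of 10.3 kcal/mol in the SMD (solvation model based on density) continuum model of acetonitrile: the change of model shifts the barrier by -0.6 kcal/mol. In the class as counted, 43 steps, eight of ten shifts lie from -1.5 kcal/mol to -0.8 kcal/mol, around a median of -1.0 kcal/mol; this step, itself counted, lies above that span. If a further step of this class is in question, take 1.0 kcal/mol off the value in the conductor-like model of acetonitrile, and the result estimates that step's barrier in the SMD model of acetonitrile; that estimate has a margin of 0.5 kcal/mol (so far does the span reach from its median); that margin is on the change of model alone. This step's barrier by the rule is 10.9 kcal/mol less 1.0 kcal/mol, which is 9.9 kcal/mol, and the calculation in the SMD model of acetonitrile has 10.3 kcal/mol, so that 0.4 kcal/mol lies between the two, inside the margin; without the 1.0 kcal/mol of the rule the gap is 0.6 kcal/mol; a step past the span's end nearer the median may still be inside the margin, which goes by the longer side.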